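Which bonds change between the labelled atoms in `N#Cc1cccc([C:8]#[N+:1][O-:6])c1.CO[C:5]#[CH:2]>>CO[c:5]1[c:8](-c2cccc(C#N)c2)[n:1][o:6][cH:2]1`, and what barrier does the calculation give for this step?

C8 of the nitrile oxide carries a benzene ring, and that ring has a cyano group meta to C8. C8 is triple-bonded to N1, N1 bears a formal positive charge, and O6, the terminal atom bonded to N1, bears a formal negative charge. In the alkyne, C5 carries the methoxy group through its oxygen, and C2 is the terminal carbon with one hydrogen on it. As drawn, from left to right, this step is a 1,3-dipolar cycloaddition of a nitrile oxide to an alkyne.

Two bonds form. C8-C5 joins the carbon bearing the benzene ring to the carbon bearing the methoxy group, and O6-C2 joins the terminal oxygen to the carbon bearing the hydrogen. This is the regiochemistry as drawn: the three-atom unit C8, N1, O6 takes the alkyne's two carbons across its ends. At the saddle point the reacting atoms form a ring of five atoms. The product is an isoxazole. C8-N1 and C5-C2, each drawn triple in its reactant, are bonds of its ring, and the formal charges on N1 and O6 are gone. Neither new bond is made at N1.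

Each barrier stands above the separated molecules; a solvent model enters by single points alone, on the geometries optimised in the gas phase; the level is B3LYP-D3(BJ)/def2-SVP throughout, and the kind of energy is electronic. For this step a barrier of 10.2 kcal/mol in the gas phase stands beside one of 13.7 kcal/mol in a conductor-like polarizable continuum model of acetonitrile, a shift of +3.5 kcal/mol with the change of medium. Across the 285 steps counted in this class, this change of medium moves the barrier by +2.0 kcal/mol in the median; +1.1 kcal/mol to +2.9 kcal/mol covers eight of ten steps; this step belongs to those counted and lies above that span. Should a further step of the class come up, the estimate of the barrier in the conductor-like model of acetonitrile is the value in the gas phase plus 2.0 kcal/mol, in most cases within 0.9 kcal/mol, the farthest that the span runs from its median; such a margin leaves the continuum model's own error aside. Worked through for this step, 10.2 kcal/mol plus 2.0 kcal/mol equals 12.2 kcal/mol, and the calculation in the conductor-like model of acetonitrile has 13.7 kcal/mol, a distance of 1.5 kcal/mol, outside the margin; with nothing added the gap would be 3.5 kcal/mol.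

How often such an estimate holds was counted on some computed cases of the class; for further cases it may hold less often.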